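`CS[C:3](=[S:8])[O:4][CH2:9][CH2:6]CC#N>>CS[C:3]([SH:8])=[O:4].N#CC[CH:6]=[CH2:9]`

`CS[C:3](=[S:8])[O:4][CH2:9][CH2:6]c1ccc(C)cc1>>CS[C:3]([SH:8])=[O:4].Cc1ccc([CH:6]=[CH2:9])cc1`

One class holds both reactions shown: taken from left to right as drawn, either one is a Chugaev elimination.

The single change: the group on C6 is cyanomethyl in the cyanomethyl member and 4-methylphenyl in the 4-methylphenyl member. On the left-hand side of each reaction stands one molecule. Its C3 carries a methylthio group, S8 and O4, and O4 is joined through C9, a methylene carbon, to C6, which holds H6 and the varied group. On the right-hand side stand two molecules. One is shared by both members: C3 with its methylthio group, O4 as a carbonyl oxygen, and S8 bearing the former H6. The other is an alkene with C6 and C9 as its double-bonded carbons, and it carries the varied group. The new bond is H6-S8. H6-C6 breaks, and C9-O4 breaks. C6-C9 rises to a double bond, O4-C3 rises to a double bond, and C3-S8 drops to a single bond. The varied group stands directly on C6, an atom whose bonds change, on both sides: on a saturated carbon on the left, on an alkene carbon on the right. In the cyanomethyl member a methylene carbon is bonded to C6 and bears the cyano group. In the 4-methylphenyl member a ring carbon is bonded to C6, and the methyl group stands para to it.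

In the solvent model no structure is relaxed again: reactants and products stand as optimised in the gas phase; neither the kind of energy nor the level changes: each number is an electronic reaction energy at B3LYP-D3(BJ)/def2-SVP; a reaction energy is, for both members, the difference between the separate, relaxed molecules of the two sides, left-hand side subtracted from right-hand side; which member has the lower, that is the more negative, reaction energy is said only for differences above 1.0 kcal/mol.

The cyanomethyl member's reaction energy in the gas phase amounts to 16.0 kcal/mol, the 4-methylphenyl member's to 12.2 kcal/mol: the 4-methylphenyl member is lower in reaction energy by 3.8 kcal/mol.

The reaction energies in a conductor-like polarizable continuum model of toluene are 15.6 kcal/mol (the cyanomethyl member) and 11.7 kcal/mol (the 4-methylphenyl member); the 4-methylphenyl member's reaction energy is the lower of the two, by 3.9 kcal/mol.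

Subtracting the cyanomethyl member's reaction energy from the 4-methylphenyl member's gives the energy of a formal exchange: the 4-methylphenyl member's reaction forwards, the cyanomethyl member's backwards.

The cyanomethyl member's reaction energy shifts by -0.4 kcal/mol between the gas phase and the conductor-like model of toluene; the 4-methylphenyl member's shifts by -0.5 kcal/mol; with its sign, the difference is -3.8 kcal/mol before and -3.9 kcal/mol after the change, 0.1 kcal/mol apart.

For this class the count runs over 75 pairs, which draw on 92 reactions: by size, reaction energies shift by 0.6 kcal/mol in the median and differences change by 0.2 kcal/mol; eight in ten differences change by no more than 0.5 kcal/mol; for the 61 pairs that can be ranked in the gas phase, the ranking in the conductor-like model of toluene is the same in 60, reversed in none and too close to call in 1; this pair is part of that count.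

For a pair of the class that was not counted, the difference in the gas phase serves as the estimate in the conductor-like model of toluene, to within 0.5 kcal/mol eight times out of ten; the lower member stays the lower in 60 of 61 pairs that can be ranked; one reaction energy alone shifts by 0.6 kcal/mol in the median, at least double the 0.2 kcal/mol of a difference; agreement between the two settings is counted; the accuracy of the continuum model is a separate matter.

This pair's own difference changes by 0.1 kcal/mol between the two settings, within the rule's 0.5 kcal/mol; the ranking is the same both times: the 4-methylphenyl member lies lower in the gas phase and in the conductor-like model of toluene.

How often such an estimate holds was counted on some computed cases of the class; for further cases it may hold less often.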